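What happens in this step, and how firmly can its barrier be stated: `O=[C:3]1[C@H:8]2[CH:6]=[C:10](c3ccccc3)[C@@H:9]([O:7]1)[C:1](Cl)=[CH:5]2>>O=[C:3]=[O:7].Cl[c:1]1[cH:9][c:10](-c2ccccc2)[cH:6][cH:8][cH:5]1`?

Two bonds have to break, C8-C3 and C9-O7, and the drawing joins no pair of atoms that were apart in the reactant.

The step drawn here, read from left to right, is a retro-Diels-Alder loss of carbon dioxide from the bicyclic adduct of a 2-pyrone and an alkyne.

Start with the reactant, a bicycle with two bridgehead carbons, C8 and C9, each bearing one hydrogen. Three bridges run between these bridgeheads. The ester bridge has two atoms: C8 is bonded to the carbonyl carbon C3, C3 is bonded to the ring oxygen O7, and O7 is bonded to C9. The second bridge is the double bond between C6 and C10: C6 is bonded to C8 and bears one hydrogen, while C10 is bonded to C9 and carries a phenyl group. The third bridge is the double bond between C5 and C1: C5 is bonded to C8 and bears one hydrogen, while C1 is bonded to C9 and carries a chlorine atom. The two carbon bridges and the two bridgeheads make up a six-membered carbocycle.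

The ester bridge leaves as carbon dioxide, in which C3 bears two double bonds to oxygen, one of them to O7. The carbocycle is now a benzene ring, with the chlorine on C1 and the phenyl group on C10 meta to each other and C9 standing between them.

Electronic energies in the gas phase, barriers from the reactant at its lowest located minimum; both levels on geometries from B3LYP-D3(BJ)/def2-SVP. This step's barrier is 21.4 kcal/mol at M06-2X/def2-TZVP and 21.0 kcal/mol at ωB97M-V/def2-TZVP: it moves by -0.4 kcal/mol. In its class, 357 steps computed alike, the same change comes to -0.4 kcal/mol in the median and to between -0.7 kcal/mol and -0.1 kcal/mol in eight of ten: this step lies inside that span. The barrier at ωB97M-V/def2-TZVP of a next step computed alike is estimated by its barrier at M06-2X/def2-TZVP with the class's median added, give or take 0.3 kcal/mol: of the steps counted, eight of ten or more bear that out. This step's own barriers, 21.4 kcal/mol at M06-2X/def2-TZVP and 21.0 kcal/mol at ωB97M-V/def2-TZVP, differ by 0.4 kcal/mol; once the median is added the distance is 0.0 kcal/mol (the sum: 21.0 kcal/mol): within the allowance. This step belongs to the 357 steps counted.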